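Which bonds have to be made and broken in `CC(=O)[N:8]=[S@:4](c1ccc([N+](=O)[O-])cc1)[CH2:2][CH:6]=[CH2:1]>>CC(=O)[N:8]([CH2:1][CH:6]=[CH2:2])[S:4]c1ccc([N+](=O)[O-])cc1`?

C1-N8 has to be made, and C2-S4 has to be broken. The step drawn here, read from left to right, is a [2,3] rearrangement of an allyl sulfilimine to an N-allyl sulfenamide.

On the left stands the sulfilimine. S4 carries three partners: N8, C2 and a benzene ring. That ring bears a nitro group para to the sulfur. N8 is drawn with a double bond to S4 and a single bond to the carbonyl carbon of an acetyl group. S4 is drawn as a stereocentre with its configuration specified. The three-carbon allyl chain runs from C2, a methylene on sulfur, through C6, which bears one hydrogen, to C1, a terminal methylene doubly bonded to C6.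

On the right stands the sulfenamide. N8 has three partners here: the acetyl carbonyl carbon, S4 and C1. The bond between nitrogen and sulfur is drawn single. S4 has two partners, N8 and the nitrophenyl ring, and the drawing gives it no stereo mark. The allyl chain is attached at its other end: C1 is the methylene on nitrogen, and C2 is the terminal methylene. C1-C6 drops to a single bond, and C6-C2 rises to a double bond.

The geometries come from B3LYP-D3(BJ)/def2-SVP and stay the same at both levels; the comparison is of electronic energies in the gas phase; each reaction energy is taken between the reactant and the product, each at its lowest located minimum. This step's reaction energy reads -31.5 kcal/mol at B3LYP-D3(BJ)/def2-SVP and -23.6 kcal/mol at B3LYP-D3(BJ)/def2-TZVP; that is a shift of +7.9 kcal/mol. For this class (70 counted steps), the median shift is +8.7 kcal/mol, with eight of ten between +7.9 kcal/mol and +9.6 kcal/mol; this step is among those counted and lies at the lower end of that span. As to a further step of the class, add 8.7 kcal/mol to the value at B3LYP-D3(BJ)/def2-SVP, and the result estimates that step's reaction energy at B3LYP-D3(BJ)/def2-TZVP, usually to within 0.9 kcal/mol, as far as that span reaches from the median; it is the shift's spread that the margin measures: how near either level comes to the true value is another matter. Worked on this step, -31.5 kcal/mol plus 8.7 kcal/mol makes -22.8 kcal/mol; the calculation at B3LYP-D3(BJ)/def2-TZVP has -23.6 kcal/mol, a gap of 0.8 kcal/mol, inside the margin; without the median shift the two values lie 7.9 kcal/mol apart.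

How often such an estimate holds was counted on some computed cases of the class; for further cases it may hold less often.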